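`O=[N+]([O-])c1cccc([CH2:4]/[CH:1]=[CH:8]\[CH:2]=[CH:5]/[CH:7]=[CH2:6])c1>>O=[N+]([O-])c1cccc(/[CH:4]=[CH:1]/[CH:8]=[CH:2]\[CH:5]=[CH:7]/[CH3:6])c1`

`C1CC([CH2:4]/[CH:1]=[CH:8]\[CH:2]=[CH:5]/[CH:7]=[CH2:6])C1>>C1CC(/[CH:4]=[CH:1]/[CH:8]=[CH:2]\[CH:5]=[CH:7]/[CH3:6])C1`

Each of the two reactions drawn here, read from left to right, is a [1,7]-sigmatropic hydrogen shift.

One thing separates the two structures: the group on C4, which is the only difference between the 3-nitrophenyl member and the cyclobutyl member. Each molecule is an open chain of seven carbons, running C4, C1, C8, C2, C5, C7, C6, with three double bonds: C1 to C8, C2 to C5 and C7 to C6. C4 is a saturated carbon holding two hydrogens, one of them H4, and C6 is the methylene end of the chain. In both members H4 moves from C4 to C6 at the other end: H4-C6 forms and H4-C4 breaks. The double bonds shift one place along the chain in the same step: C4-C1, C8-C2 and C5-C7 each rise to a double bond, while C1-C8, C2-C5 and C7-C6 each drop to a single bond.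

The changed group is bonded directly to C4, the atom that loses H4 and gains a double bond to C1. In the 3-nitrophenyl member that group is a benzene ring with a nitro group at the meta position. In the cyclobutyl member it is a saturated ring of four carbons. Neither ring has a bond that forms or breaks. Each product is again an open chain with three double bonds, now with the group on the alkene carbon C4 and a methyl group at C6.

Gaps of 1.0 kcal/mol or less are left uncalled; the zero of both barriers is the reactant at its lowest located minimum; the energies at both levels rest on the geometries optimised at B3LYP-D3(BJ)/def2-SVP; the kind of energy and the medium stay the same throughout: electronic energy, in the gas phase. The barriers at B3LYP-D3(BJ)/def2-SVP are 18.1 kcal/mol for the 3-nitrophenyl member and 20.7 kcal/mol for the cyclobutyl member: the 3-nitrophenyl member has the lower one, by 2.6 kcal/mol. At B3LYP-D3(BJ)/def2-TZVP one finds a barrier of 20.3 kcal/mol for the 3-nitrophenyl member and of 22.8 kcal/mol for the cyclobutyl member; the 3-nitrophenyl member's is the lower by 2.5 kcal/mol. The change from B3LYP-D3(BJ)/def2-SVP to B3LYP-D3(BJ)/def2-TZVP moves the 3-nitrophenyl member's barrier by +2.2 kcal/mol and the cyclobutyl member's by +2.1 kcal/mol: the gap (the cyclobutyl member's barrier less the 3-nitrophenyl member's) goes from +2.6 kcal/mol to +2.5 kcal/mol and so moves by 0.1 kcal/mol. Among 164 counted pairs that 66 reactions of the class form, the same change of level moves a barrier by 2.1 kcal/mol in the median and a pair's gap by 0.2 kcal/mol, sizes without sign; eight of ten gaps move by 0.4 kcal/mol or less; 102 of the pairs have a gap that is called at B3LYP-D3(BJ)/def2-SVP: at B3LYP-D3(BJ)/def2-TZVP the order is kept in 89 of these, turned round in none and too close to call in 13; this pair is one of those counted. Turning to a further pair of the class, carry the gap over from B3LYP-D3(BJ)/def2-SVP to B3LYP-D3(BJ)/def2-TZVP unchanged and allow 0.4 kcal/mol, which covers eight cases of ten; a single barrier is another matter: its median move, 2.1 kcal/mol, is at least twice the gap's, 0.2 kcal/mol; none of these numbers says how accurate either level is. Worked on this pair: a move of 0.1 kcal/mol, within the 0.4 kcal/mol that eight of ten keep; the order of the two holds, with the 3-nitrophenyl member the lower at B3LYP-D3(BJ)/def2-SVP as at B3LYP-D3(BJ)/def2-TZVP.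

How often such an estimate holds was counted on some computed cases of the class; for further cases it may hold less often.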